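The frontier orbital energies of the two molecules are the place to begin, once the molecules have names: partner A is `[O-][N+:3]([O-])=[C:6](c1ccc(Cl)cc1)c1ccc(Cl)cc1`, which bears N3 and C6, and partner B is `[CH2:2]=[O:9]`, which bears C2 and O9. The calculation places the HOMO of partner A at -5.2 eV at B3LYP-D3(BJ)/ma-def2-SVP (with p functions on hydrogen) and the LUMO of partner A at -1.2 eV at B3LYP-D3(BJ)/ma-def2-SVP (with p functions on hydrogen). Partner B has the HOMO of partner B at -7.7 eV at B3LYP-D3(BJ)/ma-def2-SVP (with p functions on hydrogen) and the LUMO of partner B at -1.7 eV at B3LYP-D3(BJ)/ma-def2-SVP (with p functions on hydrogen). Which pairing of filled and empty orbitals lies closer? The gap from the HOMO of partner B to the LUMO of partner A at B3LYP-D3(BJ)/ma-def2-SVP (with p functions on hydrogen), 6.5 eV, is larger than the gap from the HOMO of partner A to the LUMO of partner B at B3LYP-D3(BJ)/ma-def2-SVP (with p functions on hydrogen), 3.5 eV.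

With the labels on the reacting atoms, the step is `[O-][N+:3]([O-])=[C:6](c1ccc(Cl)cc1)c1ccc(Cl)cc1.[CH2:2]=[O:9]>>O=[N+:3]([O-])[C:6](c1ccc(Cl)cc1)(c1ccc(Cl)cc1)[CH2:2][O-:9]`. The step drawn here, read from left to right, is an addition of a nitronate to an aldehyde, the carbon-carbon step of the Henry reaction.

On the left side, C6 stands in a double bond to N3 and carries two chlorophenyl rings. N3 carries two oxygen atoms, each drawn with a negative charge, and N3 itself is drawn with a positive charge. C2 is a methylene end in a double bond to O9. On the right side, C6 is bonded to N3, to C2 and to both rings, N3 has one oxygen drawn double and one drawn with a negative charge, and O9 bears a negative charge. One bond forms, C6-C2. C6-N3 drops to a single bond, and C2-O9 drops to a single bond.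

For the questions that come next, the charges are IAO charges and the bond orders are of Wiberg's kind, in the IAO basis, at B3LYP-D3(BJ)/ma-def2-SVP (with p functions on hydrogen). How far has C6-C2 come at the saddle point? What remains of the double bonds in C6-N3 and C2-O9 there? Which partner hands charge to the other, and what does each partner pay to take up its shape?

The optimised saddle point has a C6-C2 distance of 1.90 Å at the transition state, and the path runs on to a C6-C2 distance of 1.66 Å at the product end of the path. The same structure carries a bond order of 0.56 for C6-C2 at the transition state, a bond order of 1.02 for C6-N3 and a bond order of 1.41 for C2-O9. C6-C2 has covered 68% of the way to its product bond order, and the transition state is late. As for the charge, partner A has given up 0.50 e of charge at the transition state, and partner B has taken up 0.50 e of charge at the transition state.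

The energies can now enter. Unless something else is named, barriers are counted from the complex of the two partners and given in free energy (harmonic, 1 atm), in a conductor-like polarizable continuum model of dimethyl sulfoxide, at M06-2X/def2-TZVP//B3LYP-D3(BJ)/ma-def2-SVP (with p functions on hydrogen); the geometries were optimised in that medium too. The cost of bending the two molecules into their saddle-point shapes comes in one comparison: the electronic distortion energy of partner A at B3LYP-D3(BJ)/ma-def2-SVP (with p functions on hydrogen) in a conductor-like polarizable continuum model of dimethyl sulfoxide, 12.8 kcal/mol, is smaller than that of partner B, 14.8 kcal/mol. Against that cost stands an electronic interaction energy of -24.7 kcal/mol between the two distorted partners at the transition state at B3LYP-D3(BJ)/ma-def2-SVP (with p functions on hydrogen) in a conductor-like polarizable continuum model of dimethyl sulfoxide.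

How high is the barrier? The calculation arrives at a barrier that comes to 12.4 kcal/mol in free energy (harmonic, 1 atm) above the complex of the two partners at M06-2X/def2-TZVP//B3LYP-D3(BJ)/ma-def2-SVP (with p functions on hydrogen) in a conductor-like polarizable continuum model of dimethyl sulfoxide. How does the medium enter the climb? The barrier, counted from the separated molecules, rises by 6.2 kcal/mol on the way from the gas phase into a conductor-like polarizable continuum model of dimethyl sulfoxide, at B3LYP-D3(BJ)/ma-def2-SVP (with p functions on hydrogen), both on the geometries optimised in a conductor-like polarizable continuum model of dimethyl sulfoxide, in electronic energy.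

Where does the step end? The path closes with a reaction energy that comes to 10.7 kcal/mol in free energy (harmonic, 1 atm) between the minima at the two ends of the path at M06-2X/def2-TZVP//B3LYP-D3(BJ)/ma-def2-SVP (with p functions on hydrogen) in a conductor-like polarizable continuum model of dimethyl sulfoxide.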